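The groups flanking the turning bond come first, and we draw them in `Cc1c[cH:3][c:4](-[n:7]2[c:6]([S:1]CC(Nc3c([N+]([O-])=O)cccc3)=O)nn[n:5]2)[c:2](Br)c1`, compound P. Next to the axis of compound P, C6 bears a sulfur substituent, N5 is bare, C2 bears a bromine and C3 bears a hydrogen. N7 and C6 are members of a tetrazole ring, and C4 is a member of a benzene ring with a methyl group para to it. From the sulfur, a methylene and an amide carbonyl lead out to a nitrophenyl ring. OrbMol v2 (a neural network potential) provided structures and energies.

Next on the board goes `[c:10]1(-[c:13]2[c:14]([S:11]c3nccn3C)cnc(C(C)(C)C)[n:12]2)[cH:15]ccc[c:17]1[OH:16]`, compound Q. Next to the axis of compound Q, C17 bears a hydroxy group, C15 bears a hydrogen, C14 bears a sulfur substituent and N12 is bare. C13 is a member of a pyrimidine ring with a tertiary butyl group between its ring nitrogens, and C10 is a member of a phenol ring. The sulfur carries a methylated imidazole on its far side.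

Last comes `[cH:18]1[c:25](-[n:20]2[c:22](O)nn[c:21]2[S:24]c2ncc([N+]([O-])=O)s2)[c:19]2ccccc2cc1`, compound R. Next to the axis of compound R, C22 bears a hydroxy group, C21 bears a sulfur substituent, C18 bears a hydrogen and C19 belongs to a fused ring. N20 is a member of a triazole ring, and C25 is a member of a naphthalene. Beyond the sulfur lies a thiazole ring bearing a nitro group.

In each the step is the passage of two linked aromatic rings through a common plane. Each drawing gives us a hinge and a pair of ring edges to follow. The molecules differ in more than the groups next to the axis. How do the barriers rank?

We start by swinging the tetrazole about N7-C4 while the benzene ring stays still on the board. Going through the plane brings C6 of compound P past C3 and N5 past C2. Where C6 of compound P passes C3, S1···H3 closes to 2.29 Å at the transition state. The twist about N7-C4 of compound P reads 1° in the transition structure, against about 75° in the first minimum and about 80° in the second minimum.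

Now the pyrimidine and the phenol ring take their turn, hinged at C13-C10. In the flat form of compound Q C14 lines up with C15, and N12 with C17. At the saddle point, where C14 of compound Q meets C15, S11···H15 is down to 2.39 Å. At the saddle point the twist about C13-C10 of compound Q comes to 6°; it is about 40° in the first minimum and about 40° in the second minimum. The group joined through C17-O16 of compound Q turns as well.

Then we swing the triazole against the naphthalene, hinged at N20-C25. Going through the plane brings C21 of compound R past C18 and C22 past C19. Where C21 of compound R passes C18, the nearest approach is S24···H18 at 2.17 Å. The twist of one ring against the other of compound R reads 5° at the saddle point, against about 80° in the first minimum and about 75° in the second minimum. The group joined through S24-C21 of compound R turns as well.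

One transition state was computed for each molecule, and others may exist. We rule a line under the geometries. The potential was built to copy ωB97M-V with def2-TZVPD. We set up an energy column for each molecule. Energies are gas-phase electronic energy, measured from the starting form. We write down a climb of 12.2 kcal/mol to the saddle point for compound P and a barrier of 4.4 kcal/mol for compound Q. Beside them goes a 27.4 kcal/mol barrier for compound R. Each barrier comes from one starting conformer only. The end of compound P lies at 0.0 kcal/mol against the start, which counts as level. The step of compound Q ends 1.5 kcal/mol above its start, and counted from the start, the final form of compound R is 1.8 kcal/mol higher. Lining the columns up answers our question. From the lowest barrier to the highest the order is compound Q, compound P, compound R.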